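One bond has to be made and two have to be broken here, and the labels on the drawing name them: `C[Se@:2](=[O:7])[CH2:6][CH2:8]C#N>>C[Se:2][OH:7].N#C[CH:8]=[CH2:6]`. H8-O7 is the new bond, while H8-C8 breaks and C6-Se2 breaks. As drawn, from left to right, this step is a selenoxide syn elimination.

The left side holds one molecule and the right side holds two, with no second reagent drawn on either side. Every atom on the left turns up again on the right. The starting selenoxide is a short chain. The selenium, Se2, carries a methyl group, the oxygen O7 on a double bond, and the methylene carbon C6. C6 is joined to C8, and C8 carries the cyano group and two hydrogens, one of which is H8. Se2 is drawn as a stereocentre, with its configuration marked in the drawing.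

Reading along the chain from the selenium, the carbon atoms that take part are C6 and then C8, with O7 on Se2 at one end of the run and H8 on C8 at the other. The methyl group on Se2 and the cyano group on C8 are the substituents at the reacting atoms, and neither group has a bond that changes. The carbon and nitrogen of the cyano group stay triple bonded on both sides of the arrow. Beside its links to Se2 and C8, C6 bears its two hydrogens and nothing else.

Now follow the hydrogen. H8 starts on C8 and ends on O7, so H8-C8 breaks and H8-O7 forms. C6-Se2 breaks as well, and that cut splits the molecule in two. Se2-O7 drops to a single bond, and C8-C6 rises to a double bond.

The right side can then be read fragment by fragment. Se2 keeps its methyl group and O7, which now bears the former H8, and this product is a selenenic acid with the selenium bound to two atoms. The carbon fragment is acrylonitrile. C6 is now the methylene end of the alkene and still has both of its hydrogens, and C8 carries the cyano group and its remaining hydrogen, so the new double bond stands directly beside the cyano group. At the saddle point the reacting atoms form a ring of five atoms: Se2, O7, H8, C8 and C6.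

A bond's progress is the share made of its change in Wiberg bond order from end to end of the path; the energies, electronic, in the gas phase, at B3LYP-D3(BJ)/def2-SVP, count from the minimum at the reactant end of the path. 13.4 kcal/mol up to the saddle point, -3.7 kcal/mol from end to end of the path. At the saddle point H8-O7 measures 1.23 Å (bond order 0.46), H8-C8 measures 1.40 Å (bond order 0.42) and C6-Se2 measures 2.26 Å (bond order 0.63). At the saddle point the three forming and breaking bonds have come 43% of their way on the mean; its class, 35 steps computed alike, has a median of 46%, with eight of ten from 44% to 48%: this step lies at the lower edge of that span, within a point of its end. Halved at the median of their reaction energies, -6.7 kcal/mol, these steps show a median of 46% at the saddle points of the more downhill half and of 47% in the other half: within a point of each other: in this class the two halves do not part; this step is of the less downhill half. Its class beside two others computed alike, in the order of their median reaction energies; each gives that median and the median of how far the bonds have come at the saddle points: 57 steps of the kind a 1,3-dipolar cycloaddition of an azomethine imine to an alkyne: -58.7 kcal/mol, 24%; this step's own class, 35 steps: -6.7 kcal/mol, 46%; 70 steps of the kind a 1,5-electrocyclisation of a vinyldiazo compound to a 3H-pyrazole: -2.4 kcal/mol, 41%. A next step of this step's class has 2 points to allow for around the class's median: eight of ten or more of its steps keep within that. At ωB97M-V/def2-TZVP the median reaction energy for this step's class would be about -4 kcal/mol in place of -6.7 kcal/mol. At ωB97M-V/def2-TZVP the median reaction energy for the 1,5-electrocyclisation of a vinyldiazo compound to a 3H-pyrazole would be about -9 kcal/mol in place of -2.4 kcal/mol.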